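Two bonds are at stake in `C[C:9](=[O:2])[C@@H:3](C1OCCO1)[SiH:6](C)C>>C/[C:9]([O:2][SiH:6](C)C)=[CH:3]/C1OCCO1`: Si6-C3 breaks and Si6-O2 forms. Alongside them, C3-C9 rises to a double bond and C9-O2 drops to a single bond. The silicon atom Si6 carries two methyl groups and one hydrogen on both sides of the arrow, and the five-membered ring with its two oxygen atoms stays on C3.

The step drawn here, read from left to right, is a 1,3-shift of a silyl group from carbon to oxygen.

How high is the pass between these two structures? And when somebody quotes the barrier of this one saddle point, which number is meant? Does it move with the kind of energy, with the method, with the medium?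

One convention comes first: unless something else is named, an energy here is an electronic energy at ωB97M-V/def2-TZVP on geometries from B3LYP-D3(BJ)/def2-SVP in the gas phase, and a barrier is counted from the reactant at its lowest located minimum. On that footing the calculation gives a barrier in electronic energy above the reactant at its lowest located minimum at ωB97M-V/def2-TZVP//B3LYP-D3(BJ)/def2-SVP in the gas phase that comes to 32.0 kcal/mol.

What becomes of that number once the vibrations enter? With zero-point energy comes a barrier in electronic energy with zero-point energy above the reactant at its lowest located minimum at ωB97M-V/def2-TZVP//B3LYP-D3(BJ)/def2-SVP in the gas phase that comes to 31.5 kcal/mol. Enthalpy brings a barrier in enthalpy above the reactant at its lowest located minimum at ωB97M-V/def2-TZVP//B3LYP-D3(BJ)/def2-SVP in the gas phase that comes to 30.8 kcal/mol. For comparison, going from electronic energy to enthalpy at B3LYP-D3(BJ)/def2-SVP in the gas phase lowers the barrier, counted from the reactant at its lowest located minimum, by 1.2 kcal/mol. Free energy in the harmonic treatment brings a barrier in free energy (harmonic, 1 atm) above the reactant at its lowest located minimum at ωB97M-V/def2-TZVP//B3LYP-D3(BJ)/def2-SVP in the gas phase that comes to 32.9 kcal/mol.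

What about the softest vibrations? The treatment of low modes after Grimme gives each vibration an entropy between that of a harmonic oscillator and that of a free rotor, the closer to the rotor the softer the vibration, while zero-point energy and enthalpy stay harmonic. Treated this way, the saddle point stands at a barrier in free energy (low modes after Grimme, 1 atm) above the reactant at its lowest located minimum at ωB97M-V/def2-TZVP//B3LYP-D3(BJ)/def2-SVP in the gas phase that comes to 32.3 kcal/mol.

And the standard state? Moving to the other one, the harmonic treatment yields a barrier in free energy (harmonic, 1 M) above the reactant at its lowest located minimum at ωB97M-V/def2-TZVP//B3LYP-D3(BJ)/def2-SVP in the gas phase that comes to 32.9 kcal/mol. The treatment after Grimme yields a barrier in free energy (low modes after Grimme, 1 M) above the reactant at its lowest located minimum at ωB97M-V/def2-TZVP//B3LYP-D3(BJ)/def2-SVP in the gas phase that comes to 32.3 kcal/mol.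

How far does the method matter when the structures stay fixed? On the geometries optimised at B3LYP-D3(BJ)/def2-SVP, the saddle point's and those of the minima on both sides, the barrier in electronic energy above the reactant at its lowest located minimum in the gas phase comes to 34.7 kcal/mol at B3LYP-D3(BJ)/def2-SVP, 33.8 kcal/mol at B3LYP-D3(BJ)/6-31G(d), 34.4 kcal/mol at B3LYP-D3(BJ)/def2-TZVP, 33.5 kcal/mol at PBE0-D3(BJ)/def2-SVP and 32.0 kcal/mol at ωB97M-V/def2-TZVP. Each of the next three comparisons starts from the level of the geometries. With one other basis set, going from B3LYP-D3(BJ)/def2-SVP to B3LYP-D3(BJ)/6-31G(d)//B3LYP-D3(BJ)/def2-SVP, in electronic energy in the gas phase, moves the barrier, counted from the reactant at its lowest located minimum, by 0.9 kcal/mol, which counts as about the same. With a further basis set, going from B3LYP-D3(BJ)/def2-SVP to B3LYP-D3(BJ)/def2-TZVP//B3LYP-D3(BJ)/def2-SVP, in electronic energy in the gas phase, moves the barrier, counted from the reactant at its lowest located minimum, by 0.3 kcal/mol, which counts as about the same. With a change of functional, going from B3LYP-D3(BJ)/def2-SVP to PBE0-D3(BJ)/def2-SVP//B3LYP-D3(BJ)/def2-SVP, in electronic energy in the gas phase, lowers the barrier, counted from the reactant at its lowest located minimum, by 1.2 kcal/mol.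

What remains is the medium, and here two solvents are each treated by two continuum models. With the first solvent, going from the gas phase to a conductor-like polarizable continuum model of acetonitrile at B3LYP-D3(BJ)/def2-SVP, in electronic energy, moves the barrier, counted from the reactant at its lowest located minimum, by 0.8 kcal/mol, which counts as about the same, and going from the gas phase to the SMD (solvation model based on density) continuum model of acetonitrile at B3LYP-D3(BJ)/def2-SVP, in electronic energy, moves the barrier, counted from the reactant at its lowest located minimum, by 0.2 kcal/mol, which counts as about the same. With the second, going from the gas phase to a conductor-like polarizable continuum model of toluene at B3LYP-D3(BJ)/def2-SVP, in electronic energy, moves the barrier, counted from the reactant at its lowest located minimum, by 0.4 kcal/mol, which counts as about the same, and going from the gas phase to the SMD (solvation model based on density) continuum model of toluene at B3LYP-D3(BJ)/def2-SVP, in electronic energy, moves the barrier, counted from the reactant at its lowest located minimum, by 0.3 kcal/mol, which counts as about the same.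

Where does the step lead, with `C/C(=C/C1OCCO1)O[SiH](C)C` at the end of the path? The path closes with a -8.2 kcal/mol reaction energy in electronic energy between the minima at the two ends of the path at ωB97M-V/def2-TZVP//B3LYP-D3(BJ)/def2-SVP in the gas phase. The geometry's own method has a -5.8 kcal/mol reaction energy in electronic energy between the minima at the two ends of the path at B3LYP-D3(BJ)/def2-SVP in the gas phase.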